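`O=C1CC[N+:2](=[CH2:8])[N-:5]1.COB(OC)[CH:4]=[CH2:3]`

C8-C4 and N5-C3 are the two bonds I have to make in `O=C1CC[N+:2](=[CH2:8])[N-:5]1.COB(OC)[CH:4]=[CH2:3]>>COB(OC)[C@@H:4]1[CH2:8][N:2]2CCC(=O)[N:5]2[CH2:3]1`. Nothing is drawn as breaking outright: C8-N2 drops to a single bond and C4-C3 drops to a single bond, so the formal charges on N2 and N5 disappear. C8 is the methylene carbon on N2, C3 is the terminal alkene carbon, and C4 carries the dimethoxyboryl group and keeps it. N5 is the ring nitrogen bonded to the carbonyl carbon. The product `COB(OC)[C@@H]1CN2CCC(=O)N2C1` has two five-membered rings that share a nitrogen-nitrogen bond. As drawn, from left to right, this step is a 1,3-dipolar cycloaddition of an azomethine imine to an alkene. The saddle point in the calculation has the endo shape.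

How high is the climb to that saddle point? Which kind of energy do I quote, and from which starting point do I count? I need a convention before I can answer, and here it is this: unless something else is named, an energy here is an electronic energy at ωB97M-V/def2-TZVP on geometries from B3LYP-D3(BJ)/def2-SVP in the gas phase and a barrier is counted from the separated molecules. On that footing the step has a barrier of 4.5 kcal/mol at ωB97M-V/def2-TZVP//B3LYP-D3(BJ)/def2-SVP in the gas phase, in electronic energy, above the separated molecules.

That is the bare figure, and I can walk up from it one kind of energy at a time. Zero-point energy is the vibrational energy that a molecule keeps even in its lowest state. The first rung is a barrier of 6.4 kcal/mol at ωB97M-V/def2-TZVP//B3LYP-D3(BJ)/def2-SVP in the gas phase, in electronic energy with zero-point energy, above the separated molecules. The next rung is a barrier of 5.6 kcal/mol at ωB97M-V/def2-TZVP//B3LYP-D3(BJ)/def2-SVP in the gas phase, in enthalpy, above the separated molecules. What happens once two separate molecules are judged by free energy? The calculation has a barrier of 20.5 kcal/mol at ωB97M-V/def2-TZVP//B3LYP-D3(BJ)/def2-SVP in the gas phase, in free energy (harmonic, 1 atm), above the separated molecules. Changing the treatment of the low modes leaves a barrier of 20.8 kcal/mol at ωB97M-V/def2-TZVP//B3LYP-D3(BJ)/def2-SVP in the gas phase, in free energy (low modes after Grimme, 1 atm), above the separated molecules. Changing the standard state leaves a barrier of 18.6 kcal/mol at ωB97M-V/def2-TZVP//B3LYP-D3(BJ)/def2-SVP in the gas phase, in free energy (harmonic, 1 M), above the separated molecules. With both settings changed, the figure is a barrier of 18.9 kcal/mol at ωB97M-V/def2-TZVP//B3LYP-D3(BJ)/def2-SVP in the gas phase, in free energy (low modes after Grimme, 1 M), above the separated molecules.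

Now the starting point. The two partners can also meet first. From that meeting, the same saddle point has a barrier of 15.1 kcal/mol at ωB97M-V/def2-TZVP//B3LYP-D3(BJ)/def2-SVP in the gas phase, in electronic energy, above the complex of the two partners. Its counterpart is a barrier of 17.6 kcal/mol at ωB97M-V/def2-TZVP//B3LYP-D3(BJ)/def2-SVP in the gas phase, in free energy (harmonic, 1 atm), above the complex of the two partners. How far apart do the two zeros lie? Counted from the complex of the two partners the barrier in electronic energy at B3LYP-D3(BJ)/def2-SVP in the gas phase is 13.3 kcal/mol higher than counted from the separated molecules. The depth of the complex is no sharp number here: in a double-zeta basis close partners borrow each other's basis functions, and that lowers both the complex and the transition state by a few kcal/mol against the separated molecules.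

Where does the step lead once both new bonds are made? The step has a reaction energy of -32.2 kcal/mol at ωB97M-V/def2-TZVP//B3LYP-D3(BJ)/def2-SVP in the gas phase, in electronic energy, between the minima at the two ends of the path. The calculation also has a reaction energy of -27.7 kcal/mol at B3LYP-D3(BJ)/def2-SVP in the gas phase, in electronic energy, between the minima at the two ends of the path.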